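One bond has to be made in `C[C:8](/[CH:11]=[CH:7]\[CH:4]=[C:1](\C(F)F)[CH:3]=[CH2:2])=[CH2:10]>>C/[C:8]1=[CH:11]/[CH:7]=[CH:4]\[C:1](C(F)F)=[CH:3]/[CH2:2][CH2:10]1`: C2-C10, which joins the two methylene ends of the chain, so an eight-membered ring closes. No bond has to be broken outright. C2-C3, C1-C4, C7-C11 and C8-C10 drop to single bonds, and C3-C1, C4-C7 and C11-C8 rise to double bonds.

The step drawn here, read from left to right, is an 8 pi electrocyclic ring closure of an octatetraene. The barrier is counted from the lowest conformer of the tetraene; the reactant end of the computed path is a coiled form of the chain that lies above that conformer, so a height counted from that end is smaller and is not the barrier of the reaction.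

How high is the saddle point above the tetraene, and how many different numbers can that one height take?

One frame serves from here on: what follows is electronic energy at ωB97M-V/def2-TZVP on geometries from B3LYP-D3(BJ)/def2-SVP in the gas phase, with each barrier counted from the reactant at its lowest located minimum, wherever nothing else is named. The closure faces a barrier that comes to 14.1 kcal/mol in electronic energy above the reactant at its lowest located minimum at ωB97M-V/def2-TZVP//B3LYP-D3(BJ)/def2-SVP in the gas phase.

What changes when the vibrations of the molecule enter the count? Zero-point energy is the vibrational energy that a molecule retains in its lowest vibrational state. With that term included, the closure has a barrier that comes to 13.8 kcal/mol in electronic energy with zero-point energy above the reactant at its lowest located minimum at ωB97M-V/def2-TZVP//B3LYP-D3(BJ)/def2-SVP in the gas phase. Going from electronic energy to electronic energy with zero-point energy at B3LYP-D3(BJ)/def2-SVP in the gas phase moves the barrier, counted from the reactant at its lowest located minimum, by 0.3 kcal/mol: the two values count as about the same.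

What does enthalpy make of the height? The closure now has a barrier that comes to 13.2 kcal/mol in enthalpy above the reactant at its lowest located minimum at ωB97M-V/def2-TZVP//B3LYP-D3(BJ)/def2-SVP in the gas phase. Going from electronic energy to enthalpy at B3LYP-D3(BJ)/def2-SVP in the gas phase moves the barrier, counted from the reactant at its lowest located minimum, by 0.9 kcal/mol: the two values count as about the same.

And free energy? The calculation arrives at a barrier that comes to 14.6 kcal/mol in free energy (harmonic, 1 atm) above the reactant at its lowest located minimum at ωB97M-V/def2-TZVP//B3LYP-D3(BJ)/def2-SVP in the gas phase. Going from electronic energy to free energy (harmonic, 1 atm) at B3LYP-D3(BJ)/def2-SVP in the gas phase moves the barrier, counted from the reactant at its lowest located minimum, by 0.5 kcal/mol: the two values count as about the same.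

Does the treatment of the low modes move this value? The closure then meets a barrier that comes to 14.4 kcal/mol in free energy (low modes after Grimme, 1 atm) above the reactant at its lowest located minimum at ωB97M-V/def2-TZVP//B3LYP-D3(BJ)/def2-SVP in the gas phase. Going from electronic energy to free energy (low modes after Grimme, 1 atm) at B3LYP-D3(BJ)/def2-SVP in the gas phase moves the barrier, counted from the reactant at its lowest located minimum, by 0.3 kcal/mol: the two values count as about the same.

The standard state is the next thing to vary. The harmonic treatment gives a barrier that comes to 14.6 kcal/mol in free energy (harmonic, 1 M) above the reactant at its lowest located minimum at ωB97M-V/def2-TZVP//B3LYP-D3(BJ)/def2-SVP in the gas phase. The treatment of the low modes gives a barrier that comes to 14.4 kcal/mol in free energy (low modes after Grimme, 1 M) above the reactant at its lowest located minimum at ωB97M-V/def2-TZVP//B3LYP-D3(BJ)/def2-SVP in the gas phase.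

From where is the height counted? The minimum at the reactant end of the path is a starting point of its own. Counted from there, the closure has a barrier that comes to 5.7 kcal/mol in electronic energy above the minimum at the reactant end of the path at ωB97M-V/def2-TZVP//B3LYP-D3(BJ)/def2-SVP in the gas phase.

Where does the step lead? The closure ends with a reaction energy that comes to -28.3 kcal/mol in electronic energy between the minima at the two ends of the path at ωB97M-V/def2-TZVP//B3LYP-D3(BJ)/def2-SVP in the gas phase. The path also has a reaction energy that comes to -25.3 kcal/mol in electronic energy between the minima at the two ends of the path at B3LYP-D3(BJ)/def2-SVP in the gas phase.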